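In the step `COC(=O)C[N+:7](=[CH2:5])[C-:4](C#N)[C:2](C)=[O:3]>>COC(=O)C[N:7]1[CH2:5][O:3][C:2](C)=[C:4]1C#N`, the substituents can be read straight off the reactant. C4 carries a negative formal charge and two groups, a cyano group and an acetyl group, whose carbonyl carbon is C2 and whose oxygen is O3. Next to C4 stands N7, with a positive formal charge. N7 carries the methylene end C5 and a side chain that ends in a methyl ester. As drawn, one bond forms: C5-O3, which joins the methylene end to the carbonyl oxygen. C2-O3 drops to a single bond, N7-C5 drops to a single bond, and C4-C2 rises to a double bond. The cyano group and the ester side chain stay in place as drawn. The product carries no formal charges and contains a five-membered ring. As drawn, from left to right, this step is a ring closure of an acyl azomethine ylide to a 4-oxazoline.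

Two questions remain open. How high is the barrier to this closure, and how far does that number differ from level to level? And where does the product lie relative to the reactant at each level?

The saddle point and the minima on both sides were optimised at B3LYP-D3(BJ)/def2-SVP in the gas phase, and every other level discussed here is a single point on those geometries. Unless something else is named, barriers are counted from the reactant at its lowest located minimum and given in electronic energy, in the gas phase, at B3LYP-D3(BJ)/def2-SVP. The geometry's own level places the closure at a barrier of 8.0 kcal/mol at B3LYP-D3(BJ)/def2-SVP in the gas phase, in electronic energy, above the reactant at its lowest located minimum. For the product, the calculation gives a reaction energy of -6.4 kcal/mol at B3LYP-D3(BJ)/def2-SVP in the gas phase, in electronic energy, between the reactant and the product, each at its lowest located minimum.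

The next name in the series is B3LYP/def2-SVP. A single point on the same structures yields a barrier of 9.5 kcal/mol at B3LYP/def2-SVP//B3LYP-D3(BJ)/def2-SVP in the gas phase, in electronic energy, above the reactant at its lowest located minimum. The closure there comes with a reaction energy of -7.3 kcal/mol at B3LYP/def2-SVP//B3LYP-D3(BJ)/def2-SVP in the gas phase, in electronic energy, between the reactant and the product, each at its lowest located minimum. With B3LYP-D3(BJ)/def2-SVP as the reference, B3LYP/def2-SVP//B3LYP-D3(BJ)/def2-SVP gives a barrier, counted from the reactant at its lowest located minimum, that is 1.5 kcal/mol higher, in electronic energy in the gas phase.

The series then turns to a different name, PBE0-D3(BJ)/def2-SVP. Its single point on these structures returns a barrier of 7.4 kcal/mol at PBE0-D3(BJ)/def2-SVP//B3LYP-D3(BJ)/def2-SVP in the gas phase, in electronic energy, above the reactant at its lowest located minimum. For the product it returns a reaction energy of -11.0 kcal/mol at PBE0-D3(BJ)/def2-SVP//B3LYP-D3(BJ)/def2-SVP in the gas phase, in electronic energy, between the reactant and the product, each at its lowest located minimum. With B3LYP-D3(BJ)/def2-SVP as the reference, PBE0-D3(BJ)/def2-SVP//B3LYP-D3(BJ)/def2-SVP moves the barrier, counted from the reactant at its lowest located minimum, by no more than 0.6 kcal/mol, in electronic energy in the gas phase: the two values count as about the same.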